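`C=C[C:4](C(=O)OC)=[N+:6]=[N-:1].N#C[C:8](C#N)=[CH2:2]`

Which bonds change in the step below, and how far is its reaction energy corrected? The ring of atoms in which the bonds change runs C4, N6, N1, C8, C2 and back to C4, and it is the five-membered ring of the product in `C=C[C:4](C(=O)OC)=[N+:6]=[N-:1].N#C[C:8](C#N)=[CH2:2]>>C=C[C@@:4]1(C(=O)OC)[N:6]=[N:1][C:8](C#N)(C#N)[CH2:2]1`. The step drawn here, read from left to right, is a 1,3-dipolar cycloaddition of a diazo compound to an alkene.

Two molecules stand on the left. The diazo compound is `C=C[C:4](=[N+:6]=[N-:1])C(=O)OC`: C4 carries the diazo unit, with the formal plus charge on N6 and the formal minus charge on N1, and it also bears a vinyl group and a methyl ester group. The alkene is `[CH2:2]=[C:8](C#N)C#N`: its double bond C2-C8 joins a methylene end, C2, to C8, which bears two cyano groups. One molecule stands on the right, the neutral ring compound `C=C[C@:4]1(C(=O)OC)[CH2:2][C:8](C#N)(C#N)[N:1]=[N:6]1`. The three atoms C4, N6 and N1 supply the diazo side of the ring, and the two atoms C2 and C8 supply the alkene side. Two bonds form: C4-C2 joins the diazo carbon to the methylene end, and N1-C8 joins the terminal nitrogen to the carbon with the cyano groups. No bond breaks as drawn. C4-N6 drops to a single bond, and C2-C8 drops to a single bond. The formal charges on N6 and N1 are gone, and a double bond joins these two nitrogens in the ring. The cyano groups now stand on the ring carbon bonded to N1, and the ester group stands on the ring carbon bonded to N6. C4 is a stereocentre in the product, drawn with one configuration.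

A single level serves throughout, B3LYP-D3(BJ)/def2-SVP in the gas phase, for geometries and harmonic frequencies too; throughout this class two molecules become one; both reaction energies are taken between the separate, relaxed molecules of the two sides, the reactant side's energy being taken off the product side's. The correction of this step is +2.8 kcal/mol: its reaction energy is -10.7 kcal/mol in electronic energy and -7.9 kcal/mol with zero-point energy. Zero-point energy is what vibrations hold even at absolute zero; two molecules end as one, so free motion has turned into further vibrations, and the product side holds more zero-point energy. Class aside, over 22,029 computed steps in which two molecules become one, none larger than 28 non-hydrogen atoms, +4.5 kcal/mol is the median correction, and from +3.4 kcal/mol to +5.6 kcal/mol lie four in five; without a class to go by, the estimate is the electronic reaction energy plus 4.5 kcal/mol, give or take 1.1 kcal/mol. That margin comes from the classes counted, most of them cycloadditions, and holds less often outside them. In this class by itself 719 steps are counted: a median correction of +4.9 kcal/mol, with four in five from +4.1 kcal/mol to +5.6 kcal/mol; the step told here stands under that range. The finer rule puts the reaction energy with zero-point energy of a further step of the class at its electronic reaction energy plus 4.9 kcal/mol, margin 0.8 kcal/mol, as far as that range reaches from the median; a margin here is on the correction alone, not on the reaction energy's own accuracy. This step by the coarser rule: -6.2 kcal/mol, against -7.9 kcal/mol from the calculation, a gap of 1.7 kcal/mol, outside that rule's margin of 1.1 kcal/mol. The class's rule, worked likewise: -10.7 kcal/mol plus 4.9 kcal/mol gives -5.8 kcal/mol, 2.1 kcal/mol from the computed -7.9 kcal/mol, outside the class's margin of 0.8 kcal/mol; of the two the rule by the count of molecules lands nearer. This step's electronic reaction energy is better taken from ωB97M-V/def2-TZVP, which on the same geometries gives -18.7 kcal/mol.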